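What the forecaster could see in this case was the structures, the bonds that change, the level of theory, the medium and the question asked; what it could not see was any number of the calculation. The step as drawn is `C/[CH:8]=[CH:10]\OC(F)(F)F.N#Cc1ccc([C:5](=[O:4])[O:3][OH:6])cc1>>C[C@@H:8]1[C@H:10](OC(F)(F)F)[O:6]1.N#Cc1ccc([C:5]([OH:4])=[O:3])cc1`. The step drawn here, read from left to right, is an epoxidation of an alkene by a peracid (the Prilezhaev reaction). Partner A is `C/[CH:8]=[CH:10]\OC(F)(F)F`, which bears C8 and C10, and partner B is `N#Cc1ccc([C:5](=[O:4])[O:3][OH:6])cc1`, which bears O3, O4, C5, O6 and H6. In partner A, C10 bears the trifluoromethoxy group, C8 bears the methyl group, and the two carbons are joined by the double bond. In partner B, O6 is the outer oxygen of the peroxide unit and carries H6, O3 links it to C5, and O4 is the carbonyl oxygen on C5; a cyano group stands para to C5 on the ring. As drawn, C8-O6, C10-O6 and H6-O4 form, while O6-O3 and O6-H6 break.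

The forecaster reasoned that the oxygen on C10 should donate lone-pair density into the double bond and that the trifluoromethyl group should mute this donation. The methyl group was thought to add a little more. The forecaster argued that the cyano group should make partner B a better oxygen donor by weakening O6-O3. From both effects the forecaster inferred that the barrier should sit below that of a simple alkene with an unsubstituted peracid, and it guessed a value on that ground. The forecaster reasoned that positive character should build at C10 and that attack should therefore lie closer to C8, and it guessed a length for C8-O6 from that picture. The forecaster expected O6-O3 to stretch only moderately, since a good electrophile attacking a nucleophilic alkene should reach the transition state before much bond breaking. The forecaster concluded that the transition state should lie early, with the forming bonds still long and the peroxide bond partly broken.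

The transition state located by the calculation carries a single imaginary frequency of 433i cm-1. Along the path the bonds change in one stage. Turning to the contacts at the alkene, the optimised structure has C8-O6 measuring 2.10 Å at the transition state. The forecast of 2.05 Å for C8-O6 was 0.05 Å too short, which counts as a hit. For the two forming carbon-oxygen bonds side by side, C8-O6 at the transition state, 2.10 Å, and C10-O6, 2.08 Å, are about the same. The peroxide bond spans O6-O3 measuring 1.42 Å at the reactant end of the path and O6-O3 measuring 1.83 Å at the transition state. The forecast of 1.82 Å for O6-O3 was 0.01 Å too short, which counts as a hit. Around H6, O6-H6 at the transition state, 1.01 Å, is shorter than H6-O4, 1.61 Å.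

How far each bond has come is a question of bond orders, and here the bond orders are of Wiberg's kind, in the IAO basis and the charges are IAO charges, at B3LYP-D3(BJ)/def2-SVP. For the two bonds at O6 that break, the bond order of O6-H6 at the transition state, 0.71, is larger than that of O6-O3, 0.51. At the alkene, C8-O6 stands at 32% of its change in bond order at the transition state, and C10-O6 stands at 29% of its change in bond order. On the breaking side, O6-O3 stands at 47% of its change in bond order, whereas O6-H6 stands at 10% of its change in bond order. For the bond that H6 makes to the carbonyl oxygen, H6-O4 stands at 14% of its change in bond order. The several forming and breaking bonds have made 26% of their change in bond order on average. The blind forecast that the transition state would be early holds: the transition state is early. Between the two molecules, partner A has given up 0.35 e of charge at the transition state, and partner B has taken up 0.35 e of charge at the transition state.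

What remains is the cost of reaching this structure. For the energies, barriers are counted from the separated molecules; unless something else is named they are given in electronic energy with zero-point energy, in the gas phase, at ωB97M-V/def2-TZVP//B3LYP-D3(BJ)/def2-SVP. Over the whole step the calculation arrives at a -53.1 kcal/mol reaction energy in electronic energy with zero-point energy between the separate, relaxed molecules of the two sides at ωB97M-V/def2-TZVP//B3LYP-D3(BJ)/def2-SVP in the gas phase. The breakdown of the transition state starts from the deformation of each partner, and the electronic distortion energy of partner A at B3LYP-D3(BJ)/def2-SVP in the gas phase, 1.7 kcal/mol, is smaller than that of partner B, 27.4 kcal/mol. The contact between them enters as an electronic interaction energy of -18.9 kcal/mol between the two distorted partners at the transition state at B3LYP-D3(BJ)/def2-SVP in the gas phase. The 1.7 kcal/mol of electronic energy to distort partner A, the 27.4 kcal/mol of electronic energy to distort partner B and the electronic interaction energy of -18.9 kcal/mol between them add up to the barrier of 10.2 kcal/mol in electronic energy above the separated molecules at B3LYP-D3(BJ)/def2-SVP in the gas phase. The reference value for the step is a barrier of 21.6 kcal/mol in electronic energy with zero-point energy above the separated molecules at ωB97M-V/def2-TZVP//B3LYP-D3(BJ)/def2-SVP in the gas phase. The blind forecast of 13.0 kcal/mol for the barrier in electronic energy with zero-point energy above the separated molecules at ωB97M-V/def2-TZVP//B3LYP-D3(BJ)/def2-SVP in the gas phase was 8.6 kcal/mol too low.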